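Look at what is drawn first: `[CH:7]#[N+:8][CH2-:2].COc1ccccc1C[C:9]#[CH:3]>>COc1ccccc1C[C:9]1=[CH:3][CH2:2][N:8]=[CH:7]1`. In the left-hand molecule, C2 is a methylene end with the formal minus charge. It sits on N8, which holds the formal plus charge, and N8 is triple-bonded to C7, a carbon with one hydrogen and no other group. In the right-hand molecule, C3 is the terminal alkyne carbon with its hydrogen. C9, the other alkyne carbon, carries a methylene that leads to a benzene ring, and that ring has a methoxy group ortho to the methylene. Two bonds form, C7-C9 and C2-C3. C9-C3 and C7-N8 are each triple on the left and double on the right. The product `COc1ccccc1CC1=CCN=C1` holds a five-membered ring.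

As drawn, from left to right, this step is a 1,3-dipolar cycloaddition of a nitrile ylide to an alkyne.

From these structures alone, what should the barrier be? The forecaster reasoned that the dipole is a very high-energy species. It reasoned that an unactivated alkyne offers no strong electronic push. The forecaster concluded that the reactivity of the dipole would still keep the barrier low. The methylene was expected to insulate the triple bond from the ring, so that the methoxybenzyl group should change the electronic picture only mildly. The forecaster reasoned that turning a high-energy dipole and a triple bond into new sigma bonds would make the step strongly downhill.

Now the climb itself. Unless something else is named, barriers are counted from the separated molecules and given in electronic energy, in the gas phase, at ωB97M-V/def2-TZVP//B3LYP-D3(BJ)/def2-SVP. The calculation gives an 8.5 kcal/mol barrier at ωB97M-V/def2-TZVP//B3LYP-D3(BJ)/def2-SVP in the gas phase, in electronic energy, above the separated molecules. The blind forecast of 7.0 kcal/mol for the barrier in electronic energy above the separated molecules at ωB97M-V/def2-TZVP//B3LYP-D3(BJ)/def2-SVP in the gas phase lies 1.5 kcal/mol under the calculated value and counts as a hit.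

One saddle point can carry several barrier numbers, so I should keep them apart. Next is the level of theory, with the geometries kept. The barrier in electronic energy above the separated molecules in the gas phase, always with the saddle point and the minima on both sides as optimised at B3LYP-D3(BJ)/def2-SVP, comes to 6.3 kcal/mol at B3LYP-D3(BJ)/def2-SVP, 9.0 kcal/mol at M06-2X/def2-TZVP, 5.1 kcal/mol at PBE0-D3(BJ)/def2-SVP and 8.5 kcal/mol at ωB97M-V/def2-TZVP. Two shifts against the geometry's own level are worth noting for later. Going from B3LYP-D3(BJ)/def2-SVP to M06-2X/def2-TZVP//B3LYP-D3(BJ)/def2-SVP, in electronic energy in the gas phase, raises the barrier, counted from the separated molecules, by 2.7 kcal/mol. Going from B3LYP-D3(BJ)/def2-SVP to PBE0-D3(BJ)/def2-SVP//B3LYP-D3(BJ)/def2-SVP, in electronic energy in the gas phase, lowers the barrier, counted from the separated molecules, by 1.2 kcal/mol.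

Last comes the medium, a question asked at the geometry's own level only. At B3LYP-D3(BJ)/def2-SVP, in electronic energy, a conductor-like polarizable continuum model of acetonitrile in place of the gas phase raises the barrier, counted from the separated molecules, by 2.4 kcal/mol. At B3LYP-D3(BJ)/def2-SVP, in electronic energy, the SMD (solvation model based on density) continuum model of acetonitrile in place of the gas phase raises the barrier, counted from the separated molecules, by 1.7 kcal/mol. Two further models complete the set. At B3LYP-D3(BJ)/def2-SVP, in electronic energy, a conductor-like polarizable continuum model of toluene in place of the gas phase raises the barrier, counted from the separated molecules, by 1.3 kcal/mol. At B3LYP-D3(BJ)/def2-SVP, in electronic energy, the SMD (solvation model based on density) continuum model of toluene in place of the gas phase moves the barrier, counted from the separated molecules, by 0.9 kcal/mol: the two values count as about the same.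

Then there is where the step leads. The path ends with a -84.8 kcal/mol reaction energy at B3LYP-D3(BJ)/def2-SVP in the gas phase, in electronic energy, between the minima at the two ends of the path. The step also has a -89.0 kcal/mol reaction energy at ωB97M-V/def2-TZVP//B3LYP-D3(BJ)/def2-SVP in the gas phase, in electronic energy, between the minima at the two ends of the path. The reaction comes to a -95.2 kcal/mol reaction energy at ωB97M-V/def2-TZVP//B3LYP-D3(BJ)/def2-SVP in the gas phase, in electronic energy, between the separate, relaxed molecules of the two sides. The blind forecast of -68.0 kcal/mol for the reaction energy in electronic energy between the separate, relaxed molecules of the two sides at ωB97M-V/def2-TZVP//B3LYP-D3(BJ)/def2-SVP in the gas phase lies 27.2 kcal/mol over the calculated value.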